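`C[C:9]#[N+:6][O-:4].CC(C)/[CH:2]=[CH:5]/[N+](=O)[O-]`

The ring in which the bonds change has five atoms: C9, N6 and O4 from one molecule, C2 and C5 from the other. The labelled reaction is `C[C:9]#[N+:6][O-:4].CC(C)/[CH:2]=[CH:5]/[N+](=O)[O-]>>CC(C)[C@H:2]1[O:4][N:6]=[C:9](C)[C@@H:5]1[N+](=O)[O-]`. The first molecule is acetonitrile oxide, `C[C:9]#[N+:6][O-:4]`. A methyl group sits on C9, a triple bond joins C9 to N6, and a single bond joins N6 to O4. N6 carries a formal positive charge and O4 a formal negative charge. The second molecule, `CC(C)/[CH:2]=[CH:5]/[N+](=O)[O-]`, is a nitroalkene, drawn trans across the double bond between C2 and C5. C2 carries an isopropyl group and one hydrogen. C5 carries a nitro group, attached through its nitrogen, and one hydrogen. The isopropyl group and the nitro group therefore stand directly on the two alkene carbons that react, and the methyl group stands directly on the reacting carbon of the other molecule. In the reaction, the new bond C9-C5 forms and the new bond O4-C2 forms. In the same step, C9-N6 drops to a double bond and C5-C2 drops to a single bond. The product is `CC(C)[C@H:2]1[O:4][N:6]=[C:9](C)[C@@H:5]1[N+](=O)[O-]`, an isoxazoline. Its ring has five members, and going around it one meets O4, N6, C9, C5 and C2, with C2 joined back to O4. The methyl group remains on C9, the ring carbon double-bonded to N6. The nitro group remains on C5, between C9 and C2. The isopropyl group remains on C2, next to the ring oxygen O4. C2 and C5 each keep one hydrogen and are drawn as stereocentres. The formal charges on N6 and O4 are gone from the drawn product, and the nitro group keeps its own pair of formal charges. This reaction's class has a card, which rests on 40 reactions of our own computing; each is, as drawn, a 1,3-dipolar cycloaddition of a nitrile oxide to an alkene, and has a path that joins its two ends; all of them pair a nitrile oxide with an (E)-1,2-disubstituted alkene, and have 10 to 12 non-hydrogen atoms in all. A barrier counts from the separated molecules; all energies are electronic, at ωB97M-V/def2-TZVP//B3LYP-D3(BJ)/def2-SVP in the gas phase. From 8.7 kcal/mol to 15.9 kcal/mol run the middle eight tenths of the card's barriers; the median of all is 12.3 kcal/mol. How far such an estimate carries, the members show: left out in turn and given the median of the others, they are missed by 3.2 kcal/mol on the mean; for 22% of them the estimate lies within two kcal/mol. This reaction's own estimate, made without it, is 12.8 kcal/mol. The calculation gives a barrier of 10.0 kcal/mol. This barrier lies inside the span in which eight of ten of the card's barriers lie. The estimate is 2.8 kcal/mol too high; this miss is about as large as the card's mean error, 3.2 kcal/mol. At the saddle point, C9-C5 measures 2.09 Å to 2.25 Å in eight of ten of the card's reactions, 2.19 Å by the card's estimate and 2.24 Å in the calculation; O4-C2 measures 2.24 Å to 2.38 Å in eight of ten of the card's reactions, 2.31 Å by the card's estimate and 2.18 Å in the calculation. Judged by how far the bond changes have come, the transition state is early.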